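Bonds to make and break in `C[O:9][C:7](C)(C)[CH2:1][C:3]#N>>C[C:7](C)=[CH2:1].C[O:9][C:3]#N`: O9-C3 forms, C1-C3 breaks, C7-O9 breaks. The class of this step gathers steps that start from one molecule, drawn from two public data sets and recomputed alike, in each of which, as here, a carbon-oxygen bond forms, a carbon-carbon bond breaks, a carbon-oxygen bond breaks and a carbon-carbon single bond becomes a double bond. In the steps of one class the same bonds change and the same ones share an atom; the members have at most 10 non-hydrogen atoms.

The starting molecule is a tertiary methyl ether that carries a cyanomethyl arm on its ether carbon. C7 is that carbon: it holds two methyl groups, O9 and C1, and no hydrogen. C1 is a methylene with two hydrogens, joined to C7 on one side and to C3 on the other. C3 is the carbon of the cyano group, triple-bonded to an unlabelled nitrogen. O9 holds a methyl group and C7. Read along the chain, the reacting atoms run O9, C7, C1, C3, and at the saddle point they form a ring of four atoms. Two molecules come out of the step. C7-C1 rises to a double bond, which gives isobutene: C7 now bears two methyl groups and the new double bond, and C1 is a methylene end. The other product is methyl cyanate, where C3 now bears O9 in place of C1, and O9 bears C3 in place of C7.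

On geometries from B3LYP-D3(BJ)/def2-SVP throughout: electronic energies in the gas phase, with barriers from the minimum at the reactant end of the path. At B3LYP-D3(BJ)/def2-SVP this step's barrier is 68.3 kcal/mol, at ωB97M-V/def2-TZVP 76.0 kcal/mol: a move by +7.7 kcal/mol. Its class, 343 steps computed alike, has a median of +3.6 kcal/mol for that change, with eight of ten from +0.9 kcal/mol to +6.6 kcal/mol: this step lies over the upper end of that span. What carries over to a next step computed alike is the barrier at B3LYP-D3(BJ)/def2-SVP plus the class's median, with an allowance of 3.0 kcal/mol, as an estimate of the barrier at ωB97M-V/def2-TZVP: the sum lay that near in eight of ten or more of the steps counted. Left as it stands, this step's 68.3 kcal/mol at B3LYP-D3(BJ)/def2-SVP lies 7.7 kcal/mol from its barrier at ωB97M-V/def2-TZVP; once the median is added the distance is 4.1 kcal/mol (the sum: 71.9 kcal/mol): outside the allowance. The 343 steps counted include this step.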